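`C[Si](C)(C)O[C@@H:9]1[CH:3]=[CH:1][C:7]1=O>>C[Si](C)(C)O/[CH:9]=[CH:3]\[CH:1]=[C:7]=O`

`O=[C:7]1[CH:1]=[CH:3][C@H:9]1C1OCCO1>>O=[C:7]=[CH:1]/[CH:3]=[CH:9]\C1OCCO1`

The two reactions drawn here belong to one class: read from left to right, each is an electrocyclic ring opening of a cyclobutenone to a vinylketene.

The one change between the two structures is the group on C9. In the trimethylsiloxy member that atom carries an oxygen, which in turn bears a silicon with three methyl groups. In the 1,3-dioxolan-2-yl member it carries a carbon standing between the two oxygens of a saturated ring. That ring has five atoms: three carbons and two oxygens. The rest of the starting molecule is the same in both. Each has a four-membered ring made of carbon atoms. C7 is the ketone carbon, C1 and C3 share the ring double bond, and C9 is joined to both C7 and C3. The changed group therefore sits directly on a reacting atom, one that loses a ring bond. In both reactions C7-C9 breaks and the ring opens; no new bond joins atoms that were apart. C7-C1 rises to a double bond, C3-C9 rises to a double bond, and C1-C3 drops to a single bond. The products are open chains. C7 ends as the ketene carbon, double-bonded to its oxygen and to C1, and the chain runs through C3 to C9, which still carries the group.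

No lower barrier is named where the two lie within 1.0 kcal/mol; the two barriers have one kind of zero: the reactant at its lowest located minimum; every barrier below is an electronic energy in the gas phase; no structure is optimised anew for either level: the geometries are those of B3LYP-D3(BJ)/def2-SVP.

The trimethylsiloxy member's barrier stands at 34.1 kcal/mol and the 1,3-dioxolan-2-yl member's at 27.9 kcal/mol at B3LYP-D3(BJ)/def2-SVP: the 1,3-dioxolan-2-yl member has the lower one, by 6.2 kcal/mol.

At ωB97M-V/def2-TZVP the barrier is 37.8 kcal/mol for the trimethylsiloxy member and 30.8 kcal/mol for the 1,3-dioxolan-2-yl member, a gap of 7.0 kcal/mol with the 1,3-dioxolan-2-yl member as the lower.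

From B3LYP-D3(BJ)/def2-SVP to ωB97M-V/def2-TZVP the trimethylsiloxy member's barrier moves by +3.7 kcal/mol and the 1,3-dioxolan-2-yl member's by +2.9 kcal/mol; with its sign, as the 1,3-dioxolan-2-yl member's barrier less the trimethylsiloxy member's, the gap reads -6.2 kcal/mol and then -7.0 kcal/mol: a move of 0.8 kcal/mol.

Across 350 counted pairs of 307 reactions in this class, barriers move by 3.1 kcal/mol in the median, gaps by 0.5 kcal/mol, each taken without its sign; in eight of ten pairs the gap moves by 0.9 kcal/mol at most; counted over the 237 pairs whose gap is called at B3LYP-D3(BJ)/def2-SVP: the same order at ωB97M-V/def2-TZVP in 192, the other order in none, too close to call in 45; this pair is one of those counted.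

As for a further pair of this class, the gap at ωB97M-V/def2-TZVP is estimated as the gap at B3LYP-D3(BJ)/def2-SVP, plus or minus 0.9 kcal/mol in eight cases of ten; a single barrier is another matter: its median move, 3.1 kcal/mol, is at least twice the gap's, 0.5 kcal/mol; these numbers leave aside how near either level comes to the truth.

With 0.8 kcal/mol, the move of this pair's gap lies within the 0.9 kcal/mol that eight of ten keep; the 1,3-dioxolan-2-yl member has the lower barrier at B3LYP-D3(BJ)/def2-SVP and at ωB97M-V/def2-TZVP alike: the order holds.

How often such an estimate holds was counted on some computed cases of the class; for further cases it may hold less often.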